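`c1ccc([C:2]#[N+:1][S-:6])cc1.COC(=O)OC[C:9]#[CH:4]>>COC(=O)OC[c:9]1[c:2](-c2ccccc2)[n:1][s:6][cH:4]1`

`c1ccc([C:2]#[N+:1][S-:6])cc1.COC(=O)CC[C:9]#[CH:4]>>COC(=O)CC[c:9]1[c:2](-c2ccccc2)[n:1][s:6][cH:4]1`

As drawn, from left to right, either reaction is a 1,3-dipolar cycloaddition of a nitrile sulfide to an alkyne.

The same nitrile sulfide goes into both reactions: a phenyl ring on C2, with C2 triple-bonded to N1 and N1 bonded to S6. As drawn, S6 carries the negative charge and N1 the positive one. The alkyne end is shared as well: C9 is triple-bonded to C4, C4 carries a hydrogen, and C9 carries a methylene carbon. Two bonds form, C2-C9 and S6-C4, and the drawing shows no bond breaking. The triple bonds C2-N1 and C9-C4 each end up as bonds of the new ring.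

The one change lies beyond that methylene. In the methoxycarbonyloxy member, the methylene carries a methoxycarbonyloxy group, joined through oxygen, and the alkyne is a propargyl methyl carbonate. In the (methoxycarbonyl)methyl member, the methylene carries a (methoxycarbonyl)methyl group, joined through carbon, and the alkyne is a methyl ester with a two-carbon link to the triple bond. C9 gains a bond, the methylene is next to C9, and the changed group starts one atom beyond that methylene.

Each product is an isothiazole, a five-membered ring of three carbons, one nitrogen and one sulfur. In that ring, C2 bears the phenyl ring, C9 bears the side chain with its group intact, and C4 keeps its hydrogen and is bonded to S6.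

Which barrier is the lower is said only for gaps over 1.0 kcal/mol; both members' barriers are counted from the separated molecules; one set of geometries, from the gas phase, serves both media; the barriers are given in electronic energy, all of them at B3LYP-D3(BJ)/def2-SVP. In the gas phase the calculation gives 6.3 kcal/mol for the methoxycarbonyloxy member and 7.3 kcal/mol for the (methoxycarbonyl)methyl member: the two lie 1.0 kcal/mol apart, too close to call. The barriers in a conductor-like polarizable continuum model of toluene are 7.6 kcal/mol for the methoxycarbonyloxy member and 8.7 kcal/mol for the (methoxycarbonyl)methyl member; the methoxycarbonyloxy member's is the lower by 1.1 kcal/mol. The barriers move by +1.3 kcal/mol for the methoxycarbonyloxy member and by +1.4 kcal/mol for the (methoxycarbonyl)methyl member between the gas phase and the conductor-like model of toluene; taken as the (methoxycarbonyl)methyl member's barrier less the methoxycarbonyloxy member's, the gap is +1.0 kcal/mol in the gas phase and +1.1 kcal/mol in the conductor-like model of toluene, a move of 0.1 kcal/mol. With 383 pairs of 291 reactions of this class counted, a single barrier moves by a median of 1.2 kcal/mol, the gap of a pair by a median of 0.1 kcal/mol, signs left aside; eight of ten gaps stay within 0.3 kcal/mol; 134 of the pairs have a gap that is called in the gas phase: in the conductor-like model of toluene the order is kept in 121 of these, turned round in none and too close to call in 13; this pair is among those counted. Turning to a further pair of the class, take the gap in the gas phase as the estimate of the gap in the conductor-like model of toluene, usually to within 0.3 kcal/mol; a barrier by itself moves by 1.2 kcal/mol in the median, at least twice as far as a gap (0.1 kcal/mol); none of these numbers says how accurate the continuum model is. For this pair the gap's move is 0.1 kcal/mol: within the 0.3 kcal/mol that covers eight cases of ten; too close to call in the gas phase, the pair's order is called in the conductor-like model of toluene: the methoxycarbonyloxy member has the lower barrier.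

How often such an estimate holds was counted on some computed cases of the class; for further cases it may hold less often.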